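Start where the forecaster started. It had the structures, the bonds that change, the level and the medium, and it had no number from the calculation. You are in the same seat for the moment. Here is the reaction as drawn: `CCC[C:2]([CH:9]=[CH2:1])=[CH2:6].FC(F)[CH:4]=[O:8]>>CCC[C:2]1=[CH:9][CH2:1][O:8][C@@H:4](C(F)F)[CH2:6]1`.

The step drawn here, read from left to right, is a hetero-Diels-Alder reaction of a diene with a heterodienophile. Partner A is `[CH2:1]=[CH:9][C:2](=[CH2:6])CCC`, which bears C1, C2, C6 and C9, and partner B is `[O:8]=[CH:4]C(F)F`, which bears C4 and O8.

What does the drawing give you? The propyl group stands on C2, and C2 is bonded to both C6 and C9. C1 and C6 are the two ends of the diene. C4 carries the difluoromethyl group and is double-bonded to O8. Two bonds form, C6-C4 and C1-O8, and the product is a six-membered ring that holds O8. C2-C9 rises to a double bond. C6-C2, C9-C1 and C4-O8 each drop to a single bond.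

What would you make of these structures with nothing else to go on? The forecaster reasoned that C4 would be the atom most eager to take up electrons. It argued that the difluoromethyl group next to that carbon should pull electron density further. It expected the propyl group on C2 to donate into the diene. It judged that C6 would gain the most from that donation. The forecaster concluded that the most nucleophilic diene carbon would meet the most electrophilic aldehyde carbon. In the forecaster's view O8 would be a reluctant partner at this stage. The forecaster expected a fairly developed C6-C4 bond at the saddle point, and it expected C1-O8 to stay stretched well beyond that. It expected a barrier below that of an unactivated aldehyde. The forecaster pictured one bond fairly developed and the other hardly begun. The forecaster concluded that the ring would be only partly formed and that the transition state would be central.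

Now open the calculation. What follows is electronic energy at ωB97X-D/def2-TZVP on geometries from B3LYP-D3(BJ)/def2-SVP in the gas phase, with each barrier counted from the separated molecules, wherever nothing else is named. Over the whole step it records a reaction energy of -32.4 kcal/mol at ωB97X-D/def2-TZVP//B3LYP-D3(BJ)/def2-SVP in the gas phase, in electronic energy, between the separate, relaxed molecules of the two sides. How high is the climb on the way there? Keeping the structures of the saddle point and of the minima on both sides as B3LYP-D3(BJ)/def2-SVP gave them, the barrier in electronic energy above the separated molecules in the gas phase is 11.1 kcal/mol at B3LYP-D3(BJ)/def2-SVP, 13.1 kcal/mol at M06-2X/6-31G(d), 17.0 kcal/mol at M06-2X/def2-TZVP, 16.4 kcal/mol at ωB97X-D/6-311+G(d,p) and 18.2 kcal/mol at ωB97X-D/def2-TZVP. The blind forecast of 22.0 kcal/mol for the barrier in electronic energy above the separated molecules at ωB97X-D/def2-TZVP//B3LYP-D3(BJ)/def2-SVP in the gas phase came out 3.8 kcal/mol too high.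

What about the two new bonds at the saddle point? The optimised structure has C6-C4 measuring 2.00 Å at the transition state. The forecast of 2.05 Å for C6-C4 came out 0.05 Å too long, which counts as a hit. For the other new bond it has C1-O8 measuring 2.14 Å. The forecast of 2.45 Å for C1-O8 came out 0.31 Å too long. The finished ring has C6-C4 measuring 1.53 Å at the product end of the path and C1-O8 measuring 1.41 Å.

What does it cost to bend the partners into this shape? The electronic distortion energy of partner B at B3LYP-D3(BJ)/def2-SVP in the gas phase, 14.3 kcal/mol, is smaller than that of partner A, 23.1 kcal/mol. Against that stands an electronic interaction energy of -26.4 kcal/mol between the two distorted partners at the transition state at B3LYP-D3(BJ)/def2-SVP in the gas phase. Which pair of frontier orbitals lies closer in energy? The gap from the HOMO of partner B to the LUMO of partner A at B3LYP-D3(BJ)/def2-SVP, 7.1 eV, is larger than the gap from the HOMO of partner A to the LUMO of partner B at B3LYP-D3(BJ)/def2-SVP, 4.4 eV.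

Next, the electrons and the bonds. The charges are IAO charges and the bond orders are of Wiberg's kind, in the IAO basis, at B3LYP-D3(BJ)/def2-SVP. Which way does charge travel between the partners? Partner A has given up 0.26 e of charge at the transition state, and partner B has taken up 0.26 e of charge at the transition state. At the carbonyl carbon you find C4 with a charge of 0.25 e at the reactant end of the path, then C4 with a charge of 0.14 e at the transition state. At the oxygen you find O8 with a charge of -0.35 e at the reactant end of the path, then O8 with a charge of -0.45 e at the transition state.

How far have the bonds come? The saddle point carries a bond order of 0.48 for C6-C4 and a bond order of 0.29 for C1-O8. In the old framework of the partners you can read a bond order of 1.38 for C6-C2, a bond order of 1.55 for C9-C1 and a bond order of 1.46 for C4-O8. The path has a single stage. C6-C4 stands at 48% of its change in bond order at the transition state, and C1-O8 stands at 30% of its change in bond order. On average the two forming bonds stand at 39% of their change in bond order. The blind forecast that the transition state would be central does not hold: the saddle point is early.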